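Let us put the step on the board as drawn: `C[C:2](OC(=O)[NH:1][CH3:4])=[O:7]>>C[CH:2](OC(=O)[N:1]=[CH2:4])[OH:7]`. Does the new bond between the acetyl carbonyl oxygen and a hydrogen of the methyl group on nitrogen come furthest at the transition state?

The reactant `C[C:2](OC(=O)[NH:1][CH3:4])=[O:7]` is a mixed anhydride of acetic acid and a carbamic acid with a methyl group on nitrogen; the product is `C[CH:2](OC(=O)[N:1]=[CH2:4])[OH:7]`. C2-H1 and O7-H4 form, N1-H1 and C4-H4 break.

In the order reactant end of the path, transition state, product end, the bonds that change have these Wiberg orders (IAO basis, at B3LYP-D3(BJ)/def2-SVP): C2-H1 0.00, 0.33, 0.92; O7-H4 0.00, 0.57, 0.79; N1-H1 0.83, 0.57, 0.00; C4-H4 0.96, 0.31, 0.00; C4-N1 1.00, 1.33, 1.92; C2-O7 1.77, 1.28, 1.05.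

On our question about the hydrogen that the methyl group passes to the carbonyl oxygen, the calculation finds that of the bonds that form or break, O7-H4, which forms, has come furthest at the transition state, 72% of its change in bond order, and N1-H1, which breaks, least, 31%.

The IAO charges on the named atoms, at B3LYP-D3(BJ)/def2-SVP, in e, again at the reactant end of the path, the transition state and the product end: H1 0.28, 0.20, 0.11; N1 -0.34, -0.26, -0.32; C4 -0.28, -0.29, -0.03; H4 0.14, 0.26, 0.34; O7 -0.44, -0.42, -0.52; C2 0.53, 0.33, 0.29.

C2 is the acetyl carbonyl carbon, flanked by its methyl group and the bridging anhydride oxygen, and among the named atoms C2 has become more negative by 0.20 e on the way to the transition state, more than any other.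

H4 is the hydrogen that starts on the methyl carbon next to nitrogen, and among the named atoms H4 has become more positive by 0.12 e on the way to the transition state, more than any other.

The Wiberg orders of an atom's own changing bonds, summed at the reactant end of the path, then at the transition state, then at the product end: C2 (C2-H1 and C2-O7): 1.77, 1.61, 1.97, with its lowest value at the transition state; H4 (O7-H4 and C4-H4): 0.96, 0.88, 0.79, with a value at the transition state that is neither its lowest nor its highest by as much as 0.10.

For this double hydrogen transfer from the methylamino group to the acetyl carbonyl group, we have a barrier in electronic energy above the minimum at the reactant end of the path at ωB97M-V/def2-TZVP//B3LYP-D3(BJ)/def2-SVP in the gas phase that comes to 90.4 kcal/mol.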